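Take the drawing before anything else: `C[C:12]1=[CH:9][CH2:13][CH2:3][CH:7]=[C:10]1c1cccnc1.Cl[C:2]#[CH:11]>>C[c:12]1[cH:9][cH:13][cH:3][cH:7][c:10]1-c1cccnc1.Cl[CH:2]=[CH2:11]`. The ring of `C[C:12]1=[CH:9][CH2:13][CH2:3][CH:7]=[C:10]1c1cccnc1` has six members. C13 and C3 are neighbours in it, and each carries a hydrogen that moves: H13 on C13, H3 on C3. Beside them stand C9 and C7, each a ring carbon of one of the two drawn double bonds. C12 carries the methyl group and C10 the pyridine ring, and neither of these two atoms gives up a hydrogen. In the other partner, `Cl[C:2]#[CH:11]`, C2 bears the chlorine and C11 bears a hydrogen.

What has to change? H13-C13 and C3-H3 break, while H13-C11 and H3-C2 form. C11-C2 drops to a double bond. The six-membered ring emerges as the benzene ring of `Cc1ccccc1-c1cccnc1`, and the alkyne emerges as `C=CCl`.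

As drawn, from left to right, this step is a transfer of two hydrogens from a cyclohexadiene to an alkyne, drawn as one step.

How high is the saddle point? And when someone quotes the barrier, what exactly has gone into the number? Is there one number at all? The convention has to come first. Unless the sentence names something else, read every energy as electronic energy at ωB97M-V/def2-TZVP on geometries from B3LYP-D3(BJ)/def2-SVP in the gas phase and every barrier as measured from the separated molecules.

On that footing, the calculation places the saddle point at a 33.3 kcal/mol barrier at ωB97M-V/def2-TZVP//B3LYP-D3(BJ)/def2-SVP in the gas phase, in electronic energy, above the separated molecules. What do the vibrations contribute? Counting zero-point energy, the step stands at a 30.5 kcal/mol barrier at ωB97M-V/def2-TZVP//B3LYP-D3(BJ)/def2-SVP in the gas phase, in electronic energy with zero-point energy, above the separated molecules. What does enthalpy do to the number? Going from electronic energy to enthalpy at B3LYP-D3(BJ)/def2-SVP in the gas phase lowers the barrier, counted from the separated molecules, by 3.3 kcal/mol.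

A sceptic asks what the next term brings. The harmonic treatment arrives at a 40.9 kcal/mol barrier at ωB97M-V/def2-TZVP//B3LYP-D3(BJ)/def2-SVP in the gas phase, in free energy (harmonic, 1 atm), above the separated molecules. How does that stand against the bare electronic figure? Going from electronic energy to free energy (harmonic, 1 atm) at B3LYP-D3(BJ)/def2-SVP in the gas phase raises the barrier, counted from the separated molecules, by 7.6 kcal/mol.

Does the handling of the low modes matter? Treated after Grimme, they give a 41.9 kcal/mol barrier at ωB97M-V/def2-TZVP//B3LYP-D3(BJ)/def2-SVP in the gas phase, in free energy (low modes after Grimme, 1 atm), above the separated molecules. Beside this, going from electronic energy to free energy (low modes after Grimme, 1 atm) at B3LYP-D3(BJ)/def2-SVP in the gas phase raises the barrier, counted from the separated molecules, by 8.6 kcal/mol.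

One choice remains open: the reference concentration. The standard state of a free energy for dissolved species is the reference concentration at which each species is taken to stand when that free energy is quoted. With that reference, the harmonic treatment comes to a 39.0 kcal/mol barrier at ωB97M-V/def2-TZVP//B3LYP-D3(BJ)/def2-SVP in the gas phase, in free energy (harmonic, 1 M), above the separated molecules. The Grimme treatment comes to a 40.0 kcal/mol barrier at ωB97M-V/def2-TZVP//B3LYP-D3(BJ)/def2-SVP in the gas phase, in free energy (low modes after Grimme, 1 M), above the separated molecules.

Where does the step lead once the saddle point is passed? The step shows a reaction energy of -63.1 kcal/mol at B3LYP-D3(BJ)/def2-SVP in the gas phase, in electronic energy, between the minima at the two ends of the path. The path has a reaction energy of -58.7 kcal/mol at ωB97M-V/def2-TZVP//B3LYP-D3(BJ)/def2-SVP in the gas phase, in electronic energy, between the minima at the two ends of the path.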